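The forecaster thought at once of a shift around a six-membered ring when it saw `O=[N+]([O-])[C@H:4]([CH2:2][CH:8]=[CH2:7])[CH:3]=[CH2:5]` beside `O=[N+]([O-])/[CH:4]=[CH:3]\[CH2:5][CH2:7][CH:8]=[CH2:2]`. Look at the drawing yourself before we follow it. What has to happen? The single bond C2-C4 breaks. The two terminal alkene carbons join, and C7-C5 forms. C8-C2 rises to a double bond, and C4-C3 rises to a double bond as well. C7-C8 drops to a single bond, and C3-C5 drops to a single bond. The nitro group stands on C4, one end of the bond that is given up, and in the product it sits on the alkene carbon. The reacting atoms form a ring of six atoms at the saddle point, and its shape is a boat.

Now follow the reasoning from the structures alone. The forecaster reasoned that a boat arrangement should cost more than the alternative shape of the ring. It expected the nitro group on C4 to steady whatever radical or anionic character would develop there as C2-C4 stretches. The forecaster argued that the new double bond next to the nitro group should help too. Both effects, in the forecaster's view, would bring the barrier somewhat under that of an unsubstituted diene in a boat. What would this do to the geometry? The forecaster pictured two allyl-like halves that would be only weakly coupled, so both changing bonds should be long. It expected the breaking bond to be the longer of the two, and it expected the forming bond to be close to it. How far along would the saddle point sit? The forecaster judged that making and breaking should be roughly balanced, so it guessed a central position.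

Let us turn to the optimised saddle point, starting with the bond that closes. The product end of the path has C7-C5 measuring 1.55 Å at the product end of the path, and on the way there you find C7-C5 measuring 2.31 Å at the transition state. The forecast of 2.22 Å for C7-C5 is 0.09 Å shorter than the calculated value and counts as a hit. What about its partner? The path starts with C2-C4 measuring 1.55 Å at the reactant end of the path, and the saddle point shows C2-C4 measuring 2.28 Å at the transition state. For this distance, the forecast of 2.30 Å for C2-C4 is 0.02 Å longer than the calculated value and counts as a hit. The structure has a single imaginary frequency of 431i cm-1, and in that motion C2-C4 makes up 53% of the stretching of the two forming and breaking bonds in the imaginary mode.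

Lengths tell you where the atoms are; how much bonding is left between them is another question. A word on terms: by bond order is meant the Wiberg bond order in the IAO basis, by charge the IAO charge, at B3LYP-D3(BJ)/def2-SVP. The two ends of the ring carry a C7-C5 bond order of 0.33 at the transition state and a C2-C4 bond order of 0.35. Around the ring, the four remaining bonds come next: the computed values are a C8-C2 bond order of 1.47, a C4-C3 bond order of 1.39 and a C7-C8 bond order of 1.50. The ring is completed by a C3-C5 bond order of 1.53. Counted as progress, C7-C5 stands at 33% of its change in bond order, while C2-C4 stands at 64% of its change in bond order. Over both bonds, the two forming and breaking bonds have made 49% of their change in bond order on average. On the position of the saddle point, the blind forecast that the transition state would be central holds: the transition state is central.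

One question is left: how high is the climb? You need the convention before the number: barriers are counted from the reactant at its lowest located minimum; unless something else is named they are given in free energy (harmonic, 1 atm), in the gas phase, at PBE0-D3(BJ)/def2-TZVP//B3LYP-D3(BJ)/def2-SVP. Between the two sides the calculation gives a 1.7 kcal/mol reaction energy in free energy (harmonic, 1 atm) between the separate, relaxed molecules of the two sides at PBE0-D3(BJ)/def2-TZVP//B3LYP-D3(BJ)/def2-SVP in the gas phase. The boat saddle point stands at a barrier of 41.4 kcal/mol in free energy (harmonic, 1 atm) above the reactant at its lowest located minimum at PBE0-D3(BJ)/def2-TZVP//B3LYP-D3(BJ)/def2-SVP in the gas phase. The blind forecast of 38.0 kcal/mol for the barrier in free energy (harmonic, 1 atm) above the reactant at its lowest located minimum at PBE0-D3(BJ)/def2-TZVP//B3LYP-D3(BJ)/def2-SVP in the gas phase lies 3.4 kcal/mol under the calculated value.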